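`CC(C)Cc1cc[c:3]([C:6](=O)[N:9]=[N+:2]=[N-:8])cc1`

Let us stand at the board and read the left side first. A benzene ring carries an isobutyl group at one end and, opposite it on ring carbon C3, a carbonyl carbon C6. C6 holds its oxygen and the azide chain, whose atoms run N9, N2, N8. The whole change, with labels on the reacting atoms, is `CC(C)Cc1cc[c:3]([C:6](=O)[N:9]=[N+:2]=[N-:8])cc1>>CC(C)Cc1cc[c:3]([N:9]=[C:6]=O)cc1.[N:2]#[N:8]`. Reading across, C3-C6 breaks, N9-N2 breaks and C3-N9 forms, while N2 and N8 leave as dinitrogen.

The step drawn here, read from left to right, is a Curtius rearrangement.

The forecaster pictured one concerted step in which the aryl group migrated from C6 to N9 as dinitrogen left. It reasoned that the ring could hold partial positive character at C3 during the shift. It thought the para-isobutyl group would help slightly as a weak donor. The forecaster judged that dinitrogen would be an extremely good leaving group. The forecaster expected a barrier typical of acyl azides that decompose on gentle heating. It reasoned that the acyl azide was an energy-rich species with a weak nitrogen-nitrogen bond. The forecaster expected the stable isocyanate and the strongly bound dinitrogen to make the step strongly exothermic.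

To put energies on this step, we agree that energies are given in electronic energy at ωB97M-V/def2-TZVP//B3LYP-D3(BJ)/def2-SVP in the gas phase, unless something else is named, and a barrier is counted from the reactant at its lowest located minimum. For the saddle point, the calculation arrives at a barrier in electronic energy above the reactant at its lowest located minimum at ωB97M-V/def2-TZVP//B3LYP-D3(BJ)/def2-SVP in the gas phase that comes to 32.1 kcal/mol. The blind forecast of 27.0 kcal/mol for the barrier in electronic energy above the reactant at its lowest located minimum at ωB97M-V/def2-TZVP//B3LYP-D3(BJ)/def2-SVP in the gas phase was 5.1 kcal/mol too low.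

Now we walk through the kinds of energy. Zero-point energy comes in first, and we reach a barrier in electronic energy with zero-point energy above the reactant at its lowest located minimum at ωB97M-V/def2-TZVP//B3LYP-D3(BJ)/def2-SVP in the gas phase that comes to 28.8 kcal/mol. With enthalpy we have a barrier in enthalpy above the reactant at its lowest located minimum at ωB97M-V/def2-TZVP//B3LYP-D3(BJ)/def2-SVP in the gas phase that comes to 29.4 kcal/mol. Free energy brings a barrier in free energy (harmonic, 1 atm) above the reactant at its lowest located minimum at ωB97M-V/def2-TZVP//B3LYP-D3(BJ)/def2-SVP in the gas phase that comes to 26.8 kcal/mol. The treatment of low modes gives us a barrier in free energy (low modes after Grimme, 1 atm) above the reactant at its lowest located minimum at ωB97M-V/def2-TZVP//B3LYP-D3(BJ)/def2-SVP in the gas phase that comes to 27.7 kcal/mol.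

The standard state of a free energy says at which pressure or concentration each species is counted, and for dissolved species that reference is a concentration. On that footing we write down a barrier in free energy (harmonic, 1 M) above the reactant at its lowest located minimum at ωB97M-V/def2-TZVP//B3LYP-D3(BJ)/def2-SVP in the gas phase that comes to 26.8 kcal/mol. Its partner on the board is a barrier in free energy (low modes after Grimme, 1 M) above the reactant at its lowest located minimum at ωB97M-V/def2-TZVP//B3LYP-D3(BJ)/def2-SVP in the gas phase that comes to 27.7 kcal/mol.

Next we turn to the level of theory. Keeping the structures of the saddle point and of the minima on both sides as B3LYP-D3(BJ)/def2-SVP gave them, the barrier in electronic energy above the reactant at its lowest located minimum in the gas phase is 41.0 kcal/mol at B3LYP-D3(BJ)/def2-SVP, 35.9 kcal/mol at B3LYP-D3(BJ)/6-31G(d), 34.8 kcal/mol at M06-2X/6-311+G(d,p), 35.7 kcal/mol at ωB97X-D/6-311+G(d,p) and 32.1 kcal/mol at ωB97M-V/def2-TZVP. Taking these one at a time, going from B3LYP-D3(BJ)/def2-SVP to B3LYP-D3(BJ)/6-31G(d)//B3LYP-D3(BJ)/def2-SVP, in electronic energy in the gas phase, lowers the barrier, counted from the reactant at its lowest located minimum, by 5.1 kcal/mol. Likewise, going from B3LYP-D3(BJ)/def2-SVP to M06-2X/6-311+G(d,p)//B3LYP-D3(BJ)/def2-SVP, in electronic energy in the gas phase, lowers the barrier, counted from the reactant at its lowest located minimum, by 6.1 kcal/mol. On the same board, going from B3LYP-D3(BJ)/def2-SVP to ωB97X-D/6-311+G(d,p)//B3LYP-D3(BJ)/def2-SVP, in electronic energy in the gas phase, lowers the barrier, counted from the reactant at its lowest located minimum, by 5.2 kcal/mol.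

Where does the step lead? The path ends with a -54.4 kcal/mol reaction energy in electronic energy between the minima at the two ends of the path at ωB97M-V/def2-TZVP//B3LYP-D3(BJ)/def2-SVP in the gas phase. We also note a -46.6 kcal/mol reaction energy in electronic energy between the minima at the two ends of the path at B3LYP-D3(BJ)/def2-SVP in the gas phase. The calculation adds a -52.3 kcal/mol reaction energy in electronic energy between the separate, relaxed molecules of the two sides at ωB97M-V/def2-TZVP//B3LYP-D3(BJ)/def2-SVP in the gas phase. The blind forecast of -45.0 kcal/mol for the reaction energy in electronic energy between the separate, relaxed molecules of the two sides at ωB97M-V/def2-TZVP//B3LYP-D3(BJ)/def2-SVP in the gas phase was 7.3 kcal/mol too high.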